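On the structures of `C/[N:1]=[N+:3](\C)[N-:4]c1cccc(F)c1.Cl[C:2]#[CH:8]>>C[N:1]1[N:3](C)[N:4](c2cccc(F)c2)[C:2](Cl)=[CH:8]1`, N1 and N3 each bear a methyl group, N4 bears a meta-fluorophenyl ring, C2 bears chlorine and C8 bears a hydrogen. The central nitrogen N3 carries the formal positive charge and N4 the formal negative charge. N1-C8 and N4-C2 are the two bonds that form. The product is a five-membered ring of N1, N3, N4, C2 and C8, with a double bond between C2 and C8 and a single bond in place of the double bond between N1 and N3. As drawn, from left to right, this step is a 1,3-dipolar cycloaddition of an azimine to an alkyne.

The forecaster reasoned that the azimine would act through its filled orbital on the empty orbital of the alkyne. It reasoned that the chlorine on C2 would polarise the triple bond. The forecaster guessed the barrier from this orbital picture. The forecaster thought the azimine an unstable, nitrogen-rich species. It expected the quenching of its charge separation to make the reaction exothermic.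

From here on, what follows is electronic energy at ωB97M-V/def2-TZVP on geometries from B3LYP-D3(BJ)/def2-SVP in the gas phase wherever nothing else is named, with each barrier counted from the separated molecules. The calculation assigns the step a barrier in electronic energy above the separated molecules at ωB97M-V/def2-TZVP//B3LYP-D3(BJ)/def2-SVP in the gas phase that comes to 15.7 kcal/mol. The blind forecast of 14.0 kcal/mol for the barrier in electronic energy above the separated molecules at ωB97M-V/def2-TZVP//B3LYP-D3(BJ)/def2-SVP in the gas phase was 1.7 kcal/mol too low, which counts as a hit.

That figure is one of several correct descriptions of the same saddle point, and each depends on the kind of energy chosen. Zero-point energy comes in next, and the step shows a barrier in electronic energy with zero-point energy above the separated molecules at ωB97M-V/def2-TZVP//B3LYP-D3(BJ)/def2-SVP in the gas phase that comes to 16.4 kcal/mol. The enthalpy of activation is the energy of the saddle point over that of the reactants, with zero-point energy, thermal energy and the pressure-volume term included. On that footing the step has a barrier in enthalpy above the separated molecules at ωB97M-V/def2-TZVP//B3LYP-D3(BJ)/def2-SVP in the gas phase that comes to 15.8 kcal/mol. Free energy brings a barrier in free energy (harmonic, 1 atm) above the separated molecules at ωB97M-V/def2-TZVP//B3LYP-D3(BJ)/def2-SVP in the gas phase that comes to 27.9 kcal/mol. The Grimme treatment of the low modes yields a barrier in free energy (low modes after Grimme, 1 atm) above the separated molecules at ωB97M-V/def2-TZVP//B3LYP-D3(BJ)/def2-SVP in the gas phase that comes to 28.3 kcal/mol. The standard state enters next, with a barrier in free energy (harmonic, 1 M) above the separated molecules at ωB97M-V/def2-TZVP//B3LYP-D3(BJ)/def2-SVP in the gas phase that comes to 26.0 kcal/mol. The low-mode treatment on that standard state yields a barrier in free energy (low modes after Grimme, 1 M) above the separated molecules at ωB97M-V/def2-TZVP//B3LYP-D3(BJ)/def2-SVP in the gas phase that comes to 26.4 kcal/mol.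

Every barrier so far starts from the separated molecules. The minimum at the reactant end of the path is a starting point of its own, the complex of the two partners. Counted from there, the step has a barrier in electronic energy above the complex of the two partners at ωB97M-V/def2-TZVP//B3LYP-D3(BJ)/def2-SVP in the gas phase that comes to 20.2 kcal/mol. The same zero also appears with a barrier in free energy (low modes after Grimme, 1 M) above the complex of the two partners at ωB97M-V/def2-TZVP//B3LYP-D3(BJ)/def2-SVP in the gas phase that comes to 22.0 kcal/mol.

How far apart do the two zeros lie? Counted from the complex of the two partners the barrier in electronic energy at B3LYP-D3(BJ)/def2-SVP in the gas phase is 6.0 kcal/mol higher than counted from the separated molecules. One caution: in a basis of this size each partner borrows the other's basis functions once the two are close, which lowers the complex and the transition state by a few kcal/mol against the separated molecules (basis-set superposition).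

Where the step leads remains to be said. The two sides show a reaction energy in electronic energy between the separate, relaxed molecules of the two sides at ωB97M-V/def2-TZVP//B3LYP-D3(BJ)/def2-SVP in the gas phase that comes to -60.9 kcal/mol. The blind forecast of -45.0 kcal/mol for the reaction energy in electronic energy between the separate, relaxed molecules of the two sides at ωB97M-V/def2-TZVP//B3LYP-D3(BJ)/def2-SVP in the gas phase was 15.9 kcal/mol too high. The path has a reaction energy in electronic energy between the minima at the two ends of the path at ωB97M-V/def2-TZVP//B3LYP-D3(BJ)/def2-SVP in the gas phase that comes to -49.7 kcal/mol. The same minima show a reaction energy in electronic energy between the minima at the two ends of the path at B3LYP-D3(BJ)/def2-SVP in the gas phase that comes to -47.0 kcal/mol.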